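What could the forecaster see, and what was hidden? It had the drawn structures, the list of bonds that change, and the level and medium of the calculation. It had no energy, no distance and no bond order.

The drawings are these. The reactants are `O[C:5](O)=[O:8]` and `C[CH:4]=[CH2:1]`, and the product is `C[CH:4]1[O:8][C:5](O)(O)[CH2:1]1`. Two new bonds are needed to close the ring: C1-C5 forms, and C4-O8 forms. The double bond C4-C1 drops to a single bond, and C5-O8 drops to a single bond as well. The reacting atoms make a ring of four atoms at the saddle point. C4 carries the methyl group, and C5 carries two hydroxyl groups.

What did the forecaster make of that? The forecaster reasoned that a union of two double bonds over four atoms is orbitally unfavourable, so it expected a costly barrier. The forecaster argued that the methyl group would steady positive charge on its carbon. It reasoned that the carbon-carbon contact should therefore be the tighter of the two new contacts. The carbon-oxygen contact was expected to be the wider one. The forecaster thought that the two hydroxyl groups would blunt the carbonyl carbon as an electrophile, which should push the barrier up. It reasoned that the small ring of the product would leave the reaction with hardly any energy to win, so the transition state should be central.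

Which numbers have to be known to test this? The geometry comes before anything else. The calculation gives C1-C5 at 1.88 Å and C4-O8 at 2.08 Å at the transition state.

A distance alone does not say how much of a bond is there, and a definition is needed: the bond orders are of Wiberg's kind, in the IAO basis and the charges are IAO charges, at B3LYP-D3(BJ)/def2-SVP on the data set's geometries. With that, the calculation gives a bond order of 0.49 for C1-C5 at the transition state and a bond order of 0.25 for C4-O8. On the share of its change that each has made: C1-C5 has made 52% of its change in bond order, and C4-O8 has made 28% of its change in bond order. On the two side by side: at the transition state, C1-C5 is further along than C4-O8. On the pair as a whole: the two forming bonds have made 40% of their change in bond order on average at the transition state. The two old double bonds can be asked the same thing, and the calculation finds a bond order of 1.26 for C4-C1 and a bond order of 1.22 for C5-O8.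

Where does the charge sit in the ring of four? The calculation puts C1 with a charge of -0.41 e and C4 with a charge of 0.13 e. On the carbonyl side it finds O8 with a charge of -0.66 e and C5 with a charge of 0.67 e.

Now the energies, and here the convention has to be fixed: what follows is electronic energy at B3LYP-D3/TZVP in the gas phase wherever nothing else is named, with each barrier counted from the separate reactants, each as the data set optimised it on its own. The energies are the RGD1 data set's own, at B3LYP-D3/TZVP; the set assigned the saddle point to this reaction with a trained classifier and reports no path followed from it at a DFT level; bond orders and charges are ours, at B3LYP-D3(BJ)/def2-SVP on the data set's geometries. How high is the saddle point? The calculation gives a barrier of 46.4 kcal/mol in electronic energy at B3LYP-D3/TZVP in the gas phase (above the separate reactants, each as the data set optimised it on its own). What does the ring closure yield? The calculation gives a reaction energy of 1.3 kcal/mol in electronic energy at B3LYP-D3/TZVP in the gas phase (between the molecules of the two sides, each as the data set optimised it on its own). For the way back it gives a 45.2 kcal/mol reverse barrier in electronic energy at B3LYP-D3/TZVP in the gas phase (above the product as the data set optimised it on its own).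

That leaves the guesses, one at a time. On the carbon-carbon contact: the blind forecast of 2.05 Å for C1-C5 at the transition state came out 0.17 Å too long. On the carbon-oxygen contact: the forecast of 2.30 Å for C4-O8 came out 0.22 Å too long. On the height of the saddle point: the blind forecast of 42.0 kcal/mol for the barrier in electronic energy at B3LYP-D3/TZVP in the gas phase (above the separate reactants, each as the data set optimised it on its own) came out 4.4 kcal/mol too low. On where the saddle point stands between the two sides: the blind forecast that the transition state would be central does not hold: the transition state is early. A second calculation, at the more reliable ωB97M-V/def2-TZVP//B3LYP-D3(BJ)/def2-SVP and with each molecule at its lowest located minimum, gives this step a forward barrier of 58.2 kcal/mol.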